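The step is drawn as `OC(c1cc(c(nc1)Nc1c[n:3]cc(F)c1)-c1nc(C)nc(n1)N)(C)C.[CH3:9][Cl:7]>>c1(nc(-c2cc(C(O)(C)C)cnc2Nc2cc(F)c[n+:3]([CH3:9])c2)nc(C)n1)N.[Cl-:7]`. N3 is the ring nitrogen of the fluorinated pyridine ring of the substrate. Both of its ring neighbours bear hydrogen, and the next ring carbons on either side bear the fluorine and the bridging amine nitrogen. C9 of the chloromethane carries three hydrogens and Cl7. Between the two sides of the equation, the new bond N3-C9 forms and C9-Cl7 breaks. In the product N3 bears a positive formal charge, and Cl7 stands alone as the chloride anion. The drawing shows a substitution of halide by a pyridine-type nitrogen.

How high is the barrier of this step, and is it one number at all? Which kind of energy does a quoted value belong to, and from where is it counted? Gas-phase electronic energy is meant, counted from the separated molecules, save where noted. Behind both energies and geometries stands OrbMol v2, a neural network potential. In this setting this step has a barrier of 30.4 kcal/mol in electronic energy above the separated molecules. A single starting conformer lies behind the barrier.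

The next kind of energy available here is free energy, with its low modes treated after Grimme. In that treatment each vibration counts as something between an oscillator and a free rotor, and the softer the vibration, the closer to the rotor. The same saddle point then shows a barrier of 42.6 kcal/mol in free energy (low modes treated after Grimme, 298 K, 1 atm) above the isolated molecules. Put as a shift, on the scale of free energy, the barrier counted from the separate molecules stands 12.2 kcal/mol higher than in electronic energy.

From where is the barrier counted? Two reacting molecules allow a second count beside the one from the separate molecules. This second count gives a barrier of 35.2 kcal/mol in electronic energy above the two partners' complex. Set side by side, counting from the partners' complex instead of the isolated molecules adds 4.8 kcal/mol to the electronic barrier. In free energy the second count comes to a barrier of 36.5 kcal/mol in free energy above the complex of both partners. The potential aims to copy ωB97M-V in def2-TZVPD.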